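Student: For `c12ccc(cc2nc(o1)-c1c(N)n[c:8]2[cH:3][c:7](ccc2c1)N(C)C)C(C)(C)C.[CH3:1]>>CN(C)[C:7]1[C@@H:3]([C:8]2C(=CC=1)C=C(C(N)=N2)c1oc2ccc(C(C)(C)C)cc2n1)[CH3:1]`, what is the barrier, and how long is the forming bond at the saddle point?

Tutor: The forecaster's first thought on seeing these structures was that the product would be a delocalized radical. It reasoned that only one ring would lose its full aromatic character. The forecaster expected the unpaired electron to spread through C8 into the adjacent ring and, mistakenly, onto the ring nitrogen, which resonance skips in favour of that ring's alternate carbons. That spread should bring the barrier below that of addition to benzene. The forecaster thought that the methyl radical would be close to neutral in polarity, so it judged that the dimethylamino group would offer little help. The azine and benzoxazole portions might add some stabilization. The forecaster argued that two species combining into one would pay a large entropy penalty at one atmosphere. It reasoned that the low-frequency modes of the transition state would partly offset that penalty.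

For the forming bond, the forecaster expected a step exothermic in enthalpy and an early transition state. It reasoned that the bond would remain long, with C3 only beginning to pyramidalize. The forecaster thought that the stabilized radical would favour a slightly earlier geometry.

Now look at the drawing itself. C1 is the methyl carbon and C3 is the ring carbon that it joins. The C3-C1 bond forms and no bond breaks. In the drawn product, C3 carries one hydrogen and the methyl group, and C8-C3 and C7-C3 are both single bonds.

What happens here is an addition of a small carbon radical to a ring carbon of a six-membered aromatic ring.

Now to the calculation.

Gas-phase free energy (298 K and 1 atm, low modes treated after Grimme) is meant, counted from the separate molecules.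

OrbMol v2 (a neural network potential) supplied energies and coordinates.

Take the energies next. The computation gives a reaction energy of -11.3 kcal/mol between the isolated, relaxed molecules of the two sides. For the height you opened with, the step comes with a 16.8 kcal/mol barrier. The blind forecast of 15.0 kcal/mol for the barrier proved 1.8 kcal/mol too low. One starting conformer stands behind the barrier.

Now the geometry around C3, one picture at a time. C3 is bonded to two ring neighbours, with C8-C3 at 1.41 Å at the start of the path and C7-C3 at 1.39 Å at the start of the path. Next come C8-C3 at 1.51 Å at the path's product end, C7-C3 at 1.51 Å at the path's product end and C3-C1 at 1.54 Å at the product end. Then come C8-C3 at 1.43 Å at the saddle point and C7-C3 at 1.41 Å at the transition state. The bond you asked about shows C3-C1 of length 2.25 Å in the transition structure. The guess of 2.33 Å for C3-C1 was 0.08 Å too long. The potential imitates ωB97M-V with def2-TZVPD. The energy of the separated reactants was raised by four tenths of a kcal/mol, to agree with DFT on steps of this kind.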